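`COC(=O)c1ccc([C@@:9]2(C)[CH2:4][CH:8]=[N:6]2)cc1>>COC(=O)c1ccc(/[C:9](C)=[N:6]/[CH:8]=[CH2:4])cc1`

`CC(=O)O[C@:9]1(C)[CH2:4][CH:8]=[N:6]1>>CC(=O)O/[C:9](C)=[N:6]/[CH:8]=[CH2:4]`

One class holds both reactions shown: taken from left to right as drawn, either one is a four-electron ring opening of a 1-azetine.

The 4-(methoxycarbonyl)phenyl member and the acetoxy member share a skeleton of four atoms, C9, C4, C8 and N6, and a methyl group on C9. On the left-hand side of each, these atoms form a ring, with C4 as its methylene carbon. On the right-hand side of each, they form an open chain that runs from a terminal methylene carbon, C4, through C8 and N6 to C9.

The drawings of the two sides differ in the same way for both members. C4-C9 breaks, and the ring is gone. C4-C8 rises to a double bond, N6-C9 rises to a double bond, and C8-N6 drops to a single bond.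

The one group that is changed is the remaining substituent on C9. In the 4-(methoxycarbonyl)phenyl member, a benzene ring is bound to C9 through one ring carbon, and the ester group stands at the opposite ring position, away from the atoms whose bonds change. In the acetoxy member, the group is bound to C9 through its single-bonded oxygen atom, and the carbonyl carbon is next to that oxygen. On both sides of both reactions, the group stands directly on C9, an atom whose bonds change.

Lower means further towards the negative; at 1.0 kcal/mol or less apart, two reaction energies are too close to call; in the solvent model no structure is relaxed again: reactants and products stand as optimised in the gas phase; one definition serves both members: right-hand side less left-hand side, taken between the reactant and the product, each at its lowest located minimum; the reaction energies compared are electronic ones, from the single level B3LYP-D3(BJ)/def2-SVP.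

Taken in the gas phase, the reaction energy is -12.1 kcal/mol in the 4-(methoxycarbonyl)phenyl member's case and -10.4 kcal/mol in the acetoxy member's, so that the 4-(methoxycarbonyl)phenyl member lies 1.7 kcal/mol lower.

In a conductor-like polarizable continuum model of acetonitrile the reaction energy of the 4-(methoxycarbonyl)phenyl member is -11.5 kcal/mol and that of the acetoxy member -10.0 kcal/mol; the difference comes to 1.5 kcal/mol, and the lower value belongs to the 4-(methoxycarbonyl)phenyl member.

Subtracting the 4-(methoxycarbonyl)phenyl member's reaction energy from the acetoxy member's gives the energy of a formal exchange: the acetoxy member's reaction forwards, the 4-(methoxycarbonyl)phenyl member's backwards.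

As the medium changes, the 4-(methoxycarbonyl)phenyl member's reaction energy shifts by +0.6 kcal/mol, the acetoxy member's by +0.4 kcal/mol; the difference between the two changes by 0.2 kcal/mol, from +1.7 kcal/mol to +1.5 kcal/mol.

In this class, where 313 pairs of 264 reactions are counted, signs aside, the median is 0.9 kcal/mol for a reaction energy's shift and 0.4 kcal/mol for a difference's change, and 0.8 kcal/mol bounds the change in eight pairs out of ten; of 232 pairs with a lower member in the gas phase, that member is still the lower in the conductor-like model of acetonitrile in 218, the other one in none, and the call is too close in 14; that count includes this pair.

If the pair is a new one of this class, take the difference as it stands in the gas phase and use that value in the conductor-like model of acetonitrile: eight pairs out of ten stay within 0.8 kcal/mol; in 218 of the 232 ranked pairs the lower member stays the same; one reaction energy alone shifts by 0.9 kcal/mol in the median, at least double the 0.4 kcal/mol of a difference; agreement between the two settings is counted; the accuracy of the continuum model is a separate matter.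

Carried over unchanged, this pair's difference would be off by 0.2 kcal/mol, within the 0.8 kcal/mol allowed; and the 4-(methoxycarbonyl)phenyl member keeps the lower reaction energy from the gas phase to the conductor-like model of acetonitrile.

How often such an estimate holds was counted on some computed cases of the class; for further cases it may hold less often.

B3LYP-D3(BJ)/def2-SVP puts the gas-phase reaction energies too low: on the same geometries ωB97M-V/def2-TZVP gives -4.9 kcal/mol for the 4-(methoxycarbonyl)phenyl member and -4.7 kcal/mol for the acetoxy member. By those values the two reaction energies are too close to rank. In acetonitrile, by the same solvent shifts as above, they become -4.3 kcal/mol for the 4-(methoxycarbonyl)phenyl member and -4.3 kcal/mol for the acetoxy member, so there the two reaction energies are too close to rank.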